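`Fc1c(F)c(F)c([C@@H:6]([F:7])[CH2:3][SiH3:4])c(F)c1F`

The bonds at stake are three: Si4-F7 forms, Si4-C3 breaks and C6-F7 breaks, as drawn in `Fc1c(F)c(F)c([C@@H:6]([F:7])[CH2:3][SiH3:4])c(F)c1F>>Fc1c(F)c(F)c([CH:6]=[CH2:3])c(F)c1F.[F:7][SiH3:4]`. C3-C6 rises to a double bond. Si4 departs from C3 with its three hydrogens and takes F7 from C6. The ring of six carbon atoms carries five fluorine atoms and appears unchanged on both sides of the arrow.

The step drawn here, read from left to right, is a four-centre beta-elimination of a 2-substituted ethylsilane.

How high is the saddle point that links these two ends? And when a height is quoted, which height is meant? Several numbers can describe this one saddle point, depending on the kind of energy that is counted.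

An energy needs a convention before it can be read: unless something else is named, an energy here is an electronic energy at ωB97M-V/def2-TZVP on geometries from B3LYP-D3(BJ)/def2-SVP in the gas phase, and a barrier is counted from the reactant at its lowest located minimum. On that footing the step faces a barrier in electronic energy above the reactant at its lowest located minimum at ωB97M-V/def2-TZVP//B3LYP-D3(BJ)/def2-SVP in the gas phase that comes to 32.2 kcal/mol. This is the bare electronic figure, and the next question concerns what the vibrations do to it.

Which height results once zero-point energy is counted? The calculation arrives at a barrier in electronic energy with zero-point energy above the reactant at its lowest located minimum at ωB97M-V/def2-TZVP//B3LYP-D3(BJ)/def2-SVP in the gas phase that comes to 30.8 kcal/mol. Going from electronic energy to electronic energy with zero-point energy at B3LYP-D3(BJ)/def2-SVP in the gas phase lowers the barrier, counted from the reactant at its lowest located minimum, by 1.4 kcal/mol.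

And with enthalpy? Here the step has a barrier in enthalpy above the reactant at its lowest located minimum at ωB97M-V/def2-TZVP//B3LYP-D3(BJ)/def2-SVP in the gas phase that comes to 30.6 kcal/mol. Going from electronic energy to enthalpy at B3LYP-D3(BJ)/def2-SVP in the gas phase lowers the barrier, counted from the reactant at its lowest located minimum, by 1.6 kcal/mol.

Next comes the free energy. The free energy of activation is the free energy of the transition state minus that of the reactant, the quantity that enters a rate constant. The harmonic treatment of the vibrations leads to a barrier in free energy (harmonic, 1 atm) above the reactant at its lowest located minimum at ωB97M-V/def2-TZVP//B3LYP-D3(BJ)/def2-SVP in the gas phase that comes to 31.3 kcal/mol. Going from electronic energy to free energy (harmonic, 1 atm) at B3LYP-D3(BJ)/def2-SVP in the gas phase moves the barrier, counted from the reactant at its lowest located minimum, by 0.9 kcal/mol, which counts as about the same.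

What of the low modes? Treated after Grimme, they bring a barrier in free energy (low modes after Grimme, 1 atm) above the reactant at its lowest located minimum at ωB97M-V/def2-TZVP//B3LYP-D3(BJ)/def2-SVP in the gas phase that comes to 31.1 kcal/mol.

Which standard state is meant is the last question about this saddle point. Taken at a molar standard state, the harmonic treatment gives a barrier in free energy (harmonic, 1 M) above the reactant at its lowest located minimum at ωB97M-V/def2-TZVP//B3LYP-D3(BJ)/def2-SVP in the gas phase that comes to 31.3 kcal/mol. With the low modes after Grimme, the same standard state gives a barrier in free energy (low modes after Grimme, 1 M) above the reactant at its lowest located minimum at ωB97M-V/def2-TZVP//B3LYP-D3(BJ)/def2-SVP in the gas phase that comes to 31.1 kcal/mol.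

Where does the step lead once the saddle point is passed? It delivers the two products `C=Cc1c(F)c(F)c(F)c(F)c1F` and `F[SiH3]`, and the remaining question is how the two ends of the path compare.

The step ends with a -19.8 kcal/mol reaction energy in electronic energy between the minima at the two ends of the path at ωB97M-V/def2-TZVP//B3LYP-D3(BJ)/def2-SVP in the gas phase.

The path also has a -18.0 kcal/mol reaction energy in electronic energy between the minima at the two ends of the path at B3LYP-D3(BJ)/def2-SVP in the gas phase.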